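`C[Si](C)(C)C[C:3]1=[CH:2][O:1][C:6]1(C)C>>C[Si](C)(C)C[C:3](=[C:6](C)C)[CH:2]=[O:1]`

`C[C:6]1(C)[O:1][CH:2]=[C:3]1C(=O)C(F)(F)F>>C[C:6](C)=[C:3](C(=O)C(F)(F)F)[CH:2]=[O:1]`

The two reactions drawn here belong to one class: read from left to right, each is a four-electron ring opening of a 2H-oxete.

The single change between the two structures is the group on C3: the (trimethylsilyl)methyl member carries there a methylene that links C3 to a silicon atom with three methyl groups, and the trifluoroacetyl member carries a carbonyl carbon that links C3 to a trifluoromethyl group. Everything else in the two reactants is drawn alike. Each has a four-membered ring of O1, C2, C3 and C6, with a double bond between C2 and C3; C2 bears one hydrogen and C6 bears two methyl groups. In both reactions O1-C6 breaks, and no bond forms between atoms that were previously unbonded. O1-C2 rises to a double bond, C3-C6 rises to a double bond, and C2-C3 drops to a single bond. The changed group stands on a ring atom that is neither end of the breaking bond, and that atom is bonded directly to C6, one end of it. Each product is an open chain: C2 is an aldehyde carbon attached to C3, and C3, still bearing the group of its member, is doubly bonded to C6, which keeps its two methyl groups.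

For either member a barrier is the height above the reactant at its lowest located minimum; no lower barrier is named where the two lie within 1.0 kcal/mol; the energies in both media rest on the geometries optimised in the gas phase; the numbers compared are electronic energies at B3LYP-D3(BJ)/def2-SVP.

In the gas phase one finds a barrier of 25.9 kcal/mol for the (trimethylsilyl)methyl member and of 18.9 kcal/mol for the trifluoroacetyl member: the two lie 7.0 kcal/mol apart, and the trifluoroacetyl member has the lower barrier.

The (trimethylsilyl)methyl member's barrier stands at 23.9 kcal/mol and the trifluoroacetyl member's at 16.5 kcal/mol in a conductor-like polarizable continuum model of acetonitrile: the trifluoroacetyl member has the lower barrier, by 7.4 kcal/mol.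

Going from the gas phase to the conductor-like model of acetonitrile, the barrier of the (trimethylsilyl)methyl member moves by -2.0 kcal/mol, that of the trifluoroacetyl member by -2.4 kcal/mol: the gap (the trifluoroacetyl member's barrier less the (trimethylsilyl)methyl member's) goes from -7.0 kcal/mol to -7.4 kcal/mol and so moves by 0.4 kcal/mol.

Among 367 counted pairs that 263 reactions of the class form, a single barrier moves by a median of 1.8 kcal/mol, the gap of a pair by a median of 0.4 kcal/mol, signs left aside; eight of ten gaps stay within 0.9 kcal/mol; of the 295 pairs whose gap is called in the gas phase, the order in the conductor-like model of acetonitrile is the same in 286, the reverse in none and too close to call in 9; this pair is one of those counted.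

Where a further pair of the class comes in, the estimate of the gap in the conductor-like model of acetonitrile is the gap in the gas phase, to within 0.9 kcal/mol in eight cases of ten; a single barrier is another matter: its median move, 1.8 kcal/mol, is at least twice the gap's, 0.4 kcal/mol; how true the continuum model is lies outside these numbers.

The gap of this pair moves by 0.4 kcal/mol, which lies within the 0.9 kcal/mol that covers eight cases of ten; and the order stands: the lower barrier is the trifluoroacetyl member's in the gas phase and in the conductor-like model of acetonitrile.

How often such an estimate holds was counted on some computed cases of the class; for further cases it may hold less often.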